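`C[C@:2]([C@H](c1c(cccc1)OC)c1cccc2c1cccc2)(C#N)[C:4]([N:3]1[CH2:1]CN(c2c(C)c(ccc2)Cl)C[CH2:6]1)=[O:5]`

How high is the barrier to turning the C4-N3 bond in this molecule? The drawing gives `C[C@:2]([C@H](c1c(cccc1)OC)c1cccc2c1cccc2)(C#N)[C:4]([N:3]1[CH2:1]CN(c2c(C)c(ccc2)Cl)C[CH2:6]1)=[O:5]`. No bond forms or breaks: this is a turn about the bond from carbon to nitrogen in a tertiary amide. The axis joins the carbonyl carbon C4 to N3, a nitrogen of a piperazine ring whose methylenes C1 and C6 flank it. C4 also bears C2, which carries a methyl, a nitrile and a carbon holding a methoxyphenyl group and a naphthyl group. The far ring nitrogen holds a phenyl ring with chlorine and methyl substituents. The source of both geometries and energies is OrbMol v2, which is a neural network potential.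

The forecaster began from the partial double bond of an amide: the nitrogen lone pair donated into the carbonyl, and turning the axis broke that donation, leaving the ring plane roughly perpendicular to the carbonyl plane at the saddle, N3 pyramidal and the bond relaxed towards a single bond. An ordinary ring amide served as the reference, and attention then went to C2, a fully substituted neighbour of C4 bearing methyl, nitrile and a very large diaryl-substituted carbon. C1, anti to O5, was judged to be pressed against that group at the start, which left the amide probably twisted and strained already. Rotation relieved the clash, the forecaster reasoned, so the ground state rose more than the saddle and the barrier came out below the ordinary figure. The electron-withdrawing nitrile was thought to restore a little of it by making the carbonyl more demanding of the lone pair. The aryl group on the far nitrogen seemed too remote to matter, and C1 and C6 looked nearly equivalent, so start and end were taken to be of similar energy.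

The potential approximates ωB97M-V with def2-TZVPD. The path runs from the starting form over the saddle point to the final form. C6 and C1 trade places: C6 is on the side of O5 in the starting form, C1 in the final form. C4-N3 goes from 1.36 Å in the starting form to 1.43 Å at the top of the barrier and to 1.36 Å in the final form. The forecast of 1.44 Å for the axis at the transition state proved 0.01 Å too long. The torsion O5-C4-N3-C1 moves from about 170° in the starting form to 76° at the top of the barrier and to about 10° in the final form. The total of the bond angles around N3 goes from 359° in the starting form to about 335° at the top of the barrier and to 358° in the final form. At the top of the barrier both groups on N3 lean toward O5, one on each face of the carbonyl plane. Numbers mean gas-phase electronic energy, measured from the first minimum, unless noted. The computation finds a barrier of 13.3 kcal/mol in electronic energy. The path started from one initial conformer. The forecast of 12.5 kcal/mol for the barrier in electronic energy turned out 0.8 kcal/mol too low. Thermal correction yields a barrier of 12.4 kcal/mol in free energy at 298 K, low modes after Grimme. The end minus the start comes to 0.7 kcal/mol in electronic energy, and the two count as level. Only one of the two ways over the top was followed.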